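`FC(F)[C@@H:7]([O:8][CH:9]=[CH2:2])[CH:1]=[CH2:5]`

One new bond, C2-C5, has to form, and one bond, O8-C7, has to break, when `FC(F)[C@@H:7]([O:8][CH:9]=[CH2:2])[CH:1]=[CH2:5]` rearranges to `FC(F)/[CH:7]=[CH:1]\[CH2:5][CH2:2][CH:9]=[O:8]`. The remaining changes can be read directly from the drawn structures. C9-O8 rises to a double bond and becomes the carbonyl group of the aldehyde. C7-C1 rises to a double bond. C2-C9 drops to a single bond, and C1-C5 drops to a single bond. The difluoromethyl group stands on C7 throughout and takes no part in the bond changes. In the reactant, C2 and C5 are the two terminal methylene carbons, linked through C9, O8, C7 and C1. At the saddle point the reacting atoms form a ring of six atoms, and its shape is a boat.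

The saddle point and the minima on both sides were optimised at B3LYP-D3(BJ)/def2-SVP in the gas phase; every other level treated below is a single point on those geometries. What remains open is a matter of numbers. How high is the barrier at the geometry's own level? What do the other two levels give for the same saddle point, and how does each of them differ from the first? As a convention for what follows, energies are given in electronic energy at B3LYP-D3(BJ)/def2-SVP in the gas phase, unless something else is named, and a barrier is counted from the reactant at its lowest located minimum.

For the height of the step, the barrier in electronic energy above the reactant at its lowest located minimum in the gas phase, always with the saddle point and the minima on both sides as optimised at B3LYP-D3(BJ)/def2-SVP, comes to 28.9 kcal/mol at B3LYP-D3(BJ)/def2-SVP, 27.5 kcal/mol at B3LYP-D3(BJ)/6-31G(d) and 35.6 kcal/mol at ωB97X-D/6-311+G(d,p).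

The reaction energies form a separate matter. At the geometry's own level the rearrangement has a reaction energy of -19.7 kcal/mol in electronic energy between the separate, relaxed molecules of the two sides at B3LYP-D3(BJ)/def2-SVP in the gas phase. With the second basis set the calculation returns a reaction energy of -20.1 kcal/mol in electronic energy between the separate, relaxed molecules of the two sides at B3LYP-D3(BJ)/6-31G(d)//B3LYP-D3(BJ)/def2-SVP in the gas phase. The third level yields a reaction energy of -21.1 kcal/mol in electronic energy between the separate, relaxed molecules of the two sides at ωB97X-D/6-311+G(d,p)//B3LYP-D3(BJ)/def2-SVP in the gas phase.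

The shifts of the barrier are stated in the same order of levels. For the second level, set against B3LYP-D3(BJ)/def2-SVP, B3LYP-D3(BJ)/6-31G(d)//B3LYP-D3(BJ)/def2-SVP lowers the barrier, counted from the reactant at its lowest located minimum, by 1.4 kcal/mol, both in electronic energy in the gas phase. For the third, set against B3LYP-D3(BJ)/def2-SVP, ωB97X-D/6-311+G(d,p)//B3LYP-D3(BJ)/def2-SVP raises the barrier, counted from the reactant at its lowest located minimum, by 6.8 kcal/mol, both in electronic energy in the gas phase.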